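Start at the reactant end, where every bond still stands as drawn: `C=CC[N+:7](=[CH2:3])[O-:9].C[Si](C)(C)[C:6]#[CH:5]>>C=CC[N:7]1[CH2:3][CH:5]=[C:6]([Si](C)(C)C)[O:9]1`. Take the left partner, `C=CC[N+:7](=[CH2:3])[O-:9]`, and check it atom by atom. N7 carries a positive charge and bears an allyl group; O9, bonded to N7, carries a negative charge; C3 is a methylene end joined to N7 by a double bond. Then the right partner, `C[Si](C)(C)[C:6]#[CH:5]`: C5 and C6 share a triple bond, C5 holds a hydrogen, and C6 bears the trimethylsilyl group. As drawn, from left to right, this step is a 1,3-dipolar cycloaddition of a nitrone to an alkyne.

The drawing demands this much and no more. Two bonds form, C3-C5 and O9-C6. C3-N7 drops to a single bond, and C5-C6 drops to a double bond. The product, `C=CC[N:7]1[CH2:3][CH:5]=[C:6]([Si](C)(C)C)[O:9]1`, has a ring of five atoms: N7, C3, C5, C6 and O9, with N7 still bonded to O9 and the trimethylsilyl group still on C6.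

The terms need pinning down before any number is allowed in: the setting, unless another is named: electronic energy, B3LYP-D3(BJ)/def2-SVP, the gas phase, with a barrier measured from the complex of the two partners. For the bonds, the bond orders are of Wiberg's kind, in the IAO basis and the charges are IAO charges.

A claim about two new bonds needs distances. How far apart stand C3 and C5, and O9 and C6? 4% into the stretch of the path in which the bonds change, the electronic energy at B3LYP-D3(BJ)/def2-SVP in the gas phase stands at 5.4 kcal/mol above the complex of the two partners; C3-C5 is 2.58 Å long (bond order 0.08), O9-C6 is 2.59 Å long (0.06).

Where on this path does the transition state lie? The transition state comes at 36% of the stretch of the path in which the bonds change. And how high does it stand? The calculation gives a barrier of 13.1 kcal/mol in electronic energy above the complex of the two partners at B3LYP-D3(BJ)/def2-SVP in the gas phase. Right beside it stands a barrier of 17.2 kcal/mol in electronic energy above the complex of the two partners at ωB97M-V/def2-TZVP//B3LYP-D3(BJ)/def2-SVP in the gas phase. Is this transition state early or late? Early or late is judged here by the bond orders: on average the two forming bonds have come 33% of their way at the transition state (early under 40%, late over 60%), which makes it early; the place on the way, in per cent of the stretch, is a second measure.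

A sceptic then presses on C3-C5 and O9-C6: do they change together, or one after the other? Along the path O9-C6 lags behind C3-C5. Along the path the bonds change in one stage. Where on the stretch does each bond pass its midpoint? C3-C5 has made half of its change by 40% of the stretch of the path in which the bonds change. O9-C6 has made half of its change by 61% of that stretch.

One more look at the same atoms is owed. What lengths do C3 and C5, O9 and C6 show further down the path? 76% into the stretch of the path in which the bonds change, the electronic energy at B3LYP-D3(BJ)/def2-SVP in the gas phase stands at 7.3 kcal/mol below the complex of the two partners; C3-C5 is 1.56 Å long (bond order 0.93), O9-C6 is 1.86 Å long (0.70). At 76% of that stretch the path is not yet at its end: the energy there lies 29.8 kcal/mol above the minimum at the product end of the path. The whole step carries a reaction energy of -37.1 kcal/mol in electronic energy between the minima at the two ends of the path at B3LYP-D3(BJ)/def2-SVP in the gas phase.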